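`O=[N+]([O-])c1cccc([N:1]=[N+:7]=[N-:4])c1.c1coc([C:3]#[CH:2])n1`

The bonds to make are N1-C3 and N4-C2, and the reaction as drawn is `O=[N+]([O-])c1cccc([N:1]=[N+:7]=[N-:4])c1.c1coc([C:3]#[CH:2])n1>>O=[N+]([O-])c1cccc(-[n:1]2[n:7][n:4][cH:2][c:3]2-c2ncco2)c1`. The step drawn here, read from left to right, is a 1,3-dipolar cycloaddition of an azide to an alkyne. Start with the structures. N1 is the azide nitrogen that carries the benzene ring with the nitro group, N4 is the terminal nitrogen, and N7 stands between them. C3 is the alkyne carbon that carries the oxazole ring, and C2 is the alkyne carbon that carries the hydrogen. The nitrogen on the benzene ring ends up bonded to the carbon on the oxazole, so the two rings sit on neighbouring atoms of the product. The new ring there has five atoms, three nitrogens and two carbons. Nothing drawn is cut outright: N7 stays bonded to N4, and what was a triple bond between C3 and C2 is a ring bond in the product.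

Anyone planning this coupling has three questions. How high is the barrier? How much energy does the whole step release? How much do those two numbers depend on the level of theory? The saddle point and the minima on both sides were optimised at B3LYP-D3(BJ)/def2-SVP, and each other level here is a single-point calculation on those structures.

What follows is electronic energy at B3LYP-D3(BJ)/def2-SVP in the gas phase, with each barrier counted from the separated molecules, wherever nothing else is named. For the saddle point, the calculation finds a barrier that comes to 10.7 kcal/mol in electronic energy above the separated molecules at B3LYP-D3(BJ)/def2-SVP in the gas phase. Going from starting materials to product, it arrives at a reaction energy of -72.7 kcal/mol in electronic energy between the separate, relaxed molecules of the two sides at B3LYP-D3(BJ)/def2-SVP in the gas phase.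

Now take the same structures to M06-2X/6-31G(d). What does the saddle point cost there? The single points yield a barrier that comes to 15.3 kcal/mol in electronic energy above the separated molecules at M06-2X/6-31G(d)//B3LYP-D3(BJ)/def2-SVP in the gas phase. For the full step they come to a reaction energy of -77.5 kcal/mol in electronic energy between the separate, relaxed molecules of the two sides at M06-2X/6-31G(d)//B3LYP-D3(BJ)/def2-SVP in the gas phase. In electronic energy in the gas phase, the change from B3LYP-D3(BJ)/def2-SVP to M06-2X/6-31G(d)//B3LYP-D3(BJ)/def2-SVP raises the barrier, counted from the separated molecules, by 4.6 kcal/mol.

One more round of single points remains. What do the two numbers come to now? For the saddle point, the single points yield a barrier that comes to 16.9 kcal/mol in electronic energy above the separated molecules at M06-2X/6-311+G(d,p)//B3LYP-D3(BJ)/def2-SVP in the gas phase. The full step comes to a reaction energy of -72.1 kcal/mol in electronic energy between the separate, relaxed molecules of the two sides at M06-2X/6-311+G(d,p)//B3LYP-D3(BJ)/def2-SVP in the gas phase. In electronic energy in the gas phase, the change from B3LYP-D3(BJ)/def2-SVP to M06-2X/6-311+G(d,p)//B3LYP-D3(BJ)/def2-SVP raises the barrier, counted from the separated molecules, by 6.2 kcal/mol.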